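`C[Si-:2](C)[S@H+:8]Cc1ccc(Br)cc1`

Si2-H8 has to be made and S8-H8 has to be broken in `C[Si-:2](C)[S@H+:8]Cc1ccc(Br)cc1>>C[SiH:2](C)[S:8]Cc1ccc(Br)cc1`. As drawn, from left to right, this step is a shift of a hydrogen from sulfur to silicon in the Lewis adduct of a silylene with a single thiol molecule, the second half of the insertion into the S-H bond, computed in the gas phase.

What sits on the reacting atoms? Si2 bears two methyl groups and, as drawn, a formal negative charge. S8 bears a formal positive charge, the moving hydrogen H8, and a methylene group joined to a benzene ring with bromine para to it. Si2 and S8 are joined by a single bond, and that bond is drawn single on both sides of the arrow. In the product `C[SiH:2](C)[S:8]Cc1ccc(Br)cc1` both formal charges are gone and the former H8 is bonded to Si2.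

How far does H8 have to go between its two partners? The optimised reactant has an S8-H8 distance of 1.35 Å at the reactant end of the path, and the optimised product has an Si2-H8 distance of 1.50 Å at the product end of the path.

What do the two bonds look like at the saddle point between these structures? The calculation finds lengths of 1.71 Å for Si2-H8 and 1.59 Å for S8-H8 at the transition state.

How far has each bond come there? By bond order is meant the Wiberg bond order in the IAO basis, by charge the IAO charge, at B3LYP-D3(BJ)/def2-SVP. The transition state has an Si2-H8 bond order of 0.48 at the transition state and an S8-H8 bond order of 0.48. Si2-H8 has made 54% of its change in bond order, and S8-H8 has made 53% of its change in bond order. At the transition state, Si2-H8 and S8-H8 are about equally far along.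

Where between reactant and product does this structure lie? This is a central transition state, and along the path the bonds change in one stage.

And the link between Si2 and S8, drawn alike at both ends? The same structure has an Si2-S8 bond order of 0.67 at the transition state.

Which atom gives up electrons as H8 moves across? The reactant has a charge of 0.28 e on Si2 at the reactant end of the path and a charge of 0.16 e on S8. The transition state has a charge of 0.51 e on Si2 at the transition state and a charge of -0.07 e on S8. For H8 itself, the calculation has a charge of 0.10 e on H8 at the reactant end of the path and then a charge of 0.06 e on H8 at the transition state.

What motion carries the structure over the saddle point? The optimised transition state has a single imaginary frequency of 815i cm-1. Si2-H8 makes up 46% of the stretching of the two forming and breaking bonds in the imaginary mode, and S8-H8 makes up 54% of the stretching of the two forming and breaking bonds in the imaginary mode.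

That leaves the energies. For all of them, unless the sentence names something else, read every energy as electronic energy at ωB97M-V/def2-TZVP on geometries from B3LYP-D3(BJ)/def2-SVP in the gas phase and every barrier as measured from the minimum at the reactant end of the path.

How high is the saddle point? The hydrogen shift has a barrier that comes to 12.8 kcal/mol above the minimum at the reactant end of the path, in electronic energy at ωB97M-V/def2-TZVP//B3LYP-D3(BJ)/def2-SVP in the gas phase.

Where does the step end? It closes with a -55.3 kcal/mol reaction energy between the minima at the two ends of the path, in electronic energy at ωB97M-V/def2-TZVP//B3LYP-D3(BJ)/def2-SVP in the gas phase.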